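Drawn as `C[C:3]([CH3:4])=[C:2](C)[N-:6][N+:10]#[C:9]C(F)(F)F>>C[C:3](=[CH2:4])/[C:2](C)=[N:6]\[N:10]=[CH:9]\C(F)(F)F`, the step starts from a chain running from C3 through C2, N6 and N10 to C9. C3 bears two methyl groups, one of which is C4 with its hydrogen H4, and C2 bears a third methyl group next to N6. N6 carries the formal negative charge and N10 the formal positive charge, and the nitrile carbon C9, triply bonded to N10, bears a trifluoromethyl group and no hydrogen. As drawn, from left to right, this step is a [1,6] shift of hydrogen from a methyl group, cis to the dipole on the far carbon of the vinyl group, to the nitrile carbon of an N-vinyl nitrile imine, giving an azine. This shift is one of two rival steps of this nitrile imine, and this calculation does not show it to beat the other, ring closure to a 4H-pyrazole. In this step the H4-C4 bond breaks and the H4-C9 bond forms, carrying H4 from the methyl carbon to the nitrile carbon. Along the chain, C4-C3 rises to a double bond, C3-C2 drops to a single bond, and C2-N6 rises to a double bond. The azine is neutral: C4 is now a methylene end, and C9 bears the former H4, the trifluoromethyl group and a double bond to N10. Gas phase, electronic energies, barriers from the reactant at its lowest located minimum; the geometries come from B3LYP-D3(BJ)/def2-SVP. This step's barrier reads 24.4 kcal/mol at B3LYP-D3(BJ)/def2-SVP and 26.0 kcal/mol at ωB97M-V/def2-TZVP, a move by +1.6 kcal/mol. The moves of 99 steps computed alike in its class have the median +1.3 kcal/mol; between -0.2 kcal/mol and +2.3 kcal/mol fall eight of ten moves: this step lies inside that span. In size the class's median move, +1.3 kcal/mol, stays under the allowance, so the allowance matters more; take what B3LYP-D3(BJ)/def2-SVP gives for the barrier of a next step computed alike, add the class's median, and the result estimates the ωB97M-V/def2-TZVP barrier within an allowance of 1.5 kcal/mol: the sum lay that near in eight of ten or more of the steps counted. This step's own barriers, 24.4 kcal/mol at B3LYP-D3(BJ)/def2-SVP and 26.0 kcal/mol at ωB97M-V/def2-TZVP, differ by 1.6 kcal/mol; after the median is added the sum, 25.7 kcal/mol, stands 0.3 kcal/mol away, within the allowance. This step is one of the 99 steps counted.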